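`C[N:8]=[N+:9]=[N-:7].O=[N+]([O-])c1cccc([C:6]#[CH:3])c1`

Five reacting atoms form the ring in which the bonds change, N7, N9 and N8 of the azide and C3 and C6 of the alkyne, in the reaction as drawn: `C[N:8]=[N+:9]=[N-:7].O=[N+]([O-])c1cccc([C:6]#[CH:3])c1>>C[n:8]1[n:9][n:7][c:6](-c2cccc([N+](=O)[O-])c2)[cH:3]1`.

As drawn, from left to right, this step is a 1,3-dipolar cycloaddition of an azide to an alkyne.

N8 carries the methyl group and N7 is the open end of the azide. C3 carries the hydrogen of the alkyne and C6 carries the nitrophenyl ring. Two bonds form, N8-C3 and N7-C6. The product holds a five-membered ring of three nitrogens and two carbons.

Before planning around a barrier, I want to know which number is meant. How high is the saddle point between these molecules and that product? How far does the figure move with the kind of energy, with the level of theory, and with a solvent around the molecules?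

What follows is electronic energy at ωB97M-V/def2-TZVP on geometries from B3LYP-D3(BJ)/def2-SVP in the gas phase wherever nothing else is named, with each barrier counted from the separated molecules. The saddle point of this step comes out with a 19.4 kcal/mol barrier above the separated molecules, in electronic energy at ωB97M-V/def2-TZVP//B3LYP-D3(BJ)/def2-SVP in the gas phase.

All of the next numbers belong to this one saddle point; what differs is the kind of energy. The first stop brings a 20.1 kcal/mol barrier above the separated molecules, in electronic energy with zero-point energy at ωB97M-V/def2-TZVP//B3LYP-D3(BJ)/def2-SVP in the gas phase. The next stop brings a 19.7 kcal/mol barrier above the separated molecules, in enthalpy at ωB97M-V/def2-TZVP//B3LYP-D3(BJ)/def2-SVP in the gas phase. Moving on, the calculation has a 31.8 kcal/mol barrier above the separated molecules, in free energy (harmonic, 1 atm) at ωB97M-V/def2-TZVP//B3LYP-D3(BJ)/def2-SVP in the gas phase.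

The treatment of low modes after Grimme places the entropy of each vibration between that of a harmonic oscillator and that of a free rotor, closer to the rotor the softer the vibration, while zero-point energy and enthalpy stay harmonic. This treatment yields a 32.9 kcal/mol barrier above the separated molecules, in free energy (low modes after Grimme, 1 atm) at ωB97M-V/def2-TZVP//B3LYP-D3(BJ)/def2-SVP in the gas phase.

The standard state is the remaining choice. With the harmonic treatment, the step has a 29.9 kcal/mol barrier above the separated molecules, in free energy (harmonic, 1 M) at ωB97M-V/def2-TZVP//B3LYP-D3(BJ)/def2-SVP in the gas phase. With the low modes treated after Grimme, the step has a 31.0 kcal/mol barrier above the separated molecules, in free energy (low modes after Grimme, 1 M) at ωB97M-V/def2-TZVP//B3LYP-D3(BJ)/def2-SVP in the gas phase.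

Now the energy goes back to the bare electronic kind, and the method changes. With the saddle point and the minima on both sides kept as optimised at B3LYP-D3(BJ)/def2-SVP, the barrier in electronic energy above the separated molecules in the gas phase comes to 14.0 kcal/mol at B3LYP-D3(BJ)/def2-SVP, 17.8 kcal/mol at B3LYP-D3(BJ)/def2-TZVP, 21.8 kcal/mol at M06-2X/def2-TZVP, 21.8 kcal/mol at ωB97X-D/def2-TZVP and 19.4 kcal/mol at ωB97M-V/def2-TZVP. Each of these can be set against the level of the geometries. To begin, from B3LYP-D3(BJ)/def2-SVP to B3LYP-D3(BJ)/def2-TZVP//B3LYP-D3(BJ)/def2-SVP the barrier, counted from the separated molecules, rises by 3.8 kcal/mol; both barriers are in electronic energy in the gas phase. Next, from B3LYP-D3(BJ)/def2-SVP to M06-2X/def2-TZVP//B3LYP-D3(BJ)/def2-SVP the barrier, counted from the separated molecules, rises by 7.8 kcal/mol; both barriers are in electronic energy in the gas phase. Then, from B3LYP-D3(BJ)/def2-SVP to ωB97X-D/def2-TZVP//B3LYP-D3(BJ)/def2-SVP the barrier, counted from the separated molecules, rises by 7.8 kcal/mol; both barriers are in electronic energy in the gas phase.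

Solvent comes in at the end, with two solvents and two continuum models for each. In the first case, going from the gas phase to a conductor-like polarizable continuum model of acetonitrile at B3LYP-D3(BJ)/def2-SVP, in electronic energy, raises the barrier, counted from the separated molecules, by 1.5 kcal/mol. With the second model of that solvent, going from the gas phase to the SMD (solvation model based on density) continuum model of acetonitrile at B3LYP-D3(BJ)/def2-SVP, in electronic energy, moves the barrier, counted from the separated molecules, by 0.4 kcal/mol, which counts as about the same. Turning to the other solvent, going from the gas phase to a conductor-like polarizable continuum model of toluene at B3LYP-D3(BJ)/def2-SVP, in electronic energy, moves the barrier, counted from the separated molecules, by 0.9 kcal/mol, which counts as about the same. With its second model, going from the gas phase to the SMD (solvation model based on density) continuum model of toluene at B3LYP-D3(BJ)/def2-SVP, in electronic energy, moves the barrier, counted from the separated molecules, by 0.4 kcal/mol, which counts as about the same.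

The step carries a reaction energy between the minima at the two ends of the path, in electronic energy at B3LYP-D3(BJ)/def2-SVP in the gas phase that comes to -71.7 kcal/mol.

The path also has a reaction energy between the minima at the two ends of the path, in electronic energy at ωB97M-V/def2-TZVP//B3LYP-D3(BJ)/def2-SVP in the gas phase that comes to -73.3 kcal/mol.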